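Start with what sits on the atoms that will react. In `COC(=O)[C:4]#[N+:2][O-:8]`, the carbon C4 carries a methyl ester group and is triple-bonded to N2. N2 has a formal plus charge and is bonded to O8, which has a formal minus charge. In `CC(=O)[N:9]=[C:7]=O`, the nitrogen N9 carries an acetyl group and is double-bonded to C7, and C7 also holds a carbonyl oxygen. So the ester group stands right on one reacting carbon, and the acetyl group stands right on the nitrogen that will attack it.

The change as drawn is `COC(=O)[C:4]#[N+:2][O-:8].CC(=O)[N:9]=[C:7]=O>>COC(=O)[c:4]1[n:2][o:8][c:7](=O)[n:9]1C(C)=O`.

As drawn, from left to right, this step is a 1,3-dipolar cycloaddition of a nitrile oxide to an isocyanate.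

Two bonds form, C4-N9 and O8-C7, while C4-N2 drops from a triple to a double bond and N9-C7 drops to a single bond. The product `COC(=O)[c:4]1[n:2][o:8][c:7](=O)[n:9]1C(C)=O` is a five-membered ring made of C4, N2, O8, C7 and N9, with the ester group on C4, the acetyl group on N9 and a carbonyl oxygen on C7.

The saddle point and the minima on both sides were optimised at B3LYP-D3(BJ)/def2-SVP, and at the saddle point the reacting atoms form a ring of five atoms. Every other level here is a single point on those same geometries: the structures stay as they are, and only the energy is worked out anew. As someone who picks up barriers from papers, I have three questions. How high is this barrier at the level of the geometry? What do the other levels give for the same saddle point? What becomes of the reaction energy?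

Unless something else is named, barriers are counted from the separated molecules and given in electronic energy, in the gas phase, at B3LYP-D3(BJ)/def2-SVP. The calculation arrives at a barrier of 20.1 kcal/mol above the separated molecules, in electronic energy at B3LYP-D3(BJ)/def2-SVP in the gas phase. For the overall change between the two sides, the same level has a reaction energy of -47.2 kcal/mol between the separate, relaxed molecules of the two sides, in electronic energy at B3LYP-D3(BJ)/def2-SVP in the gas phase.

Now the two levels that keep the basis set of the geometry level. The first of them, PBE0-D3(BJ)/def2-SVP, comes out at a barrier of 21.0 kcal/mol above the separated molecules, in electronic energy at PBE0-D3(BJ)/def2-SVP//B3LYP-D3(BJ)/def2-SVP in the gas phase. For the overall change it has a reaction energy of -53.4 kcal/mol between the separate, relaxed molecules of the two sides, in electronic energy at PBE0-D3(BJ)/def2-SVP//B3LYP-D3(BJ)/def2-SVP in the gas phase. Set against the starting level, going from B3LYP-D3(BJ)/def2-SVP to PBE0-D3(BJ)/def2-SVP//B3LYP-D3(BJ)/def2-SVP, in electronic energy in the gas phase, moves the barrier, counted from the separated molecules, by 0.9 kcal/mol: the two values count as about the same.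

The second, ωB97X-D/def2-SVP, comes out at a barrier of 23.9 kcal/mol above the separated molecules, in electronic energy at ωB97X-D/def2-SVP//B3LYP-D3(BJ)/def2-SVP in the gas phase. Its figure for the overall change is a reaction energy of -53.3 kcal/mol between the separate, relaxed molecules of the two sides, in electronic energy at ωB97X-D/def2-SVP//B3LYP-D3(BJ)/def2-SVP in the gas phase. Going from B3LYP-D3(BJ)/def2-SVP to ωB97X-D/def2-SVP//B3LYP-D3(BJ)/def2-SVP, in electronic energy in the gas phase, raises the barrier, counted from the separated molecules, by 3.8 kcal/mol.

The remaining level, M06-2X/def2-TZVP, puts the saddle point at a barrier of 27.7 kcal/mol above the separated molecules, in electronic energy at M06-2X/def2-TZVP//B3LYP-D3(BJ)/def2-SVP in the gas phase. The overall change comes to a reaction energy of -50.8 kcal/mol between the separate, relaxed molecules of the two sides, in electronic energy at M06-2X/def2-TZVP//B3LYP-D3(BJ)/def2-SVP in the gas phase. Going from B3LYP-D3(BJ)/def2-SVP to M06-2X/def2-TZVP//B3LYP-D3(BJ)/def2-SVP, in electronic energy in the gas phase, raises the barrier, counted from the separated molecules, by 7.6 kcal/mol.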